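`C/[CH:3]=[CH:6]/N.N/[CH:5]=[N:4]\O`

What has to happen to C3-C5, C6-N4, C6-C3 and C5-N4 in `C/[CH:3]=[CH:6]/N.N/[CH:5]=[N:4]\O>>C[C@H:3]1[C@H:5](N)[N:4](O)[C@@H:6]1N`, and how high is the barrier for it?

This step is classed by the bonds that change in it: a carbon-carbon bond forms, a carbon-nitrogen bond forms, a carbon-carbon double bond becomes a single bond and a carbon-nitrogen double bond becomes a single bond; the other members are steps that start from two molecules, taken from a public data set and computed anew, that share this pattern. Of a structure only the changing bonds, and which of them have an atom in common, decide on membership; 10 non-hydrogen atoms is the largest member's size.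

Take the two molecules in turn. One is a three-carbon chain with its double bond between C3 and C6. C3 carries a methyl group and one hydrogen; C6 carries an amino group and one hydrogen, and the methyl and amino groups are drawn trans across that double bond. The other molecule has its double bond between C5 and N4. C5 carries an amino group and one hydrogen; N4 carries a hydroxyl group, drawn cis to that amino group across the double bond. The two molecules are joined at both ends of these double bonds: C3-C5 forms and C6-N4 forms, each as a new single bond. C6-C3 drops to a single bond, and C5-N4 drops to a single bond. At the saddle point the reacting atoms form a ring of four atoms. The product holds a new ring of C3, C5, N4 and C6, in which C3 bears the methyl group, C5 and C6 each bear an amino group, and N4 bears the hydroxyl group; all three ring carbons are drawn as stereocentres.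

Barriers from the separated molecules, in electronic energy, in the gas phase, on geometries optimised at B3LYP-D3(BJ)/def2-SVP. 54.0 kcal/mol at M06-2X/def2-TZVP, 52.7 kcal/mol at ωB97M-V/def2-TZVP: this step's barrier moves by -1.3 kcal/mol between the two. The class's own record, 85 steps computed alike: a median move of -1.0 kcal/mol, eight of ten from -2.0 kcal/mol to -0.4 kcal/mol: this step lies inside that span. The barrier at ωB97M-V/def2-TZVP of a next step computed alike is estimated by its barrier at M06-2X/def2-TZVP with the class's median added, give or take 1.0 kcal/mol: of the steps counted, eight of ten or more bear that out. If nothing is added, this step's barrier at M06-2X/def2-TZVP is 1.3 kcal/mol off the one at ωB97M-V/def2-TZVP; once the median is added the distance is 0.3 kcal/mol (the sum: 53.0 kcal/mol): within the allowance. This step is itself among the 85 steps counted.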